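`c1c(c([c:4]c(OC[CH:3]=[CH2:8])c1[C@@H](N1CC[C@H](C1)NC(OC(C)(C)C)=O)c1ccncc1)F)OC`

I need one new bond, C3-C4, and C8-C3 turns into a single bond: `c1c(c([c:4]c(OC[CH:3]=[CH2:8])c1[C@@H](N1CC[C@H](C1)NC(OC(C)(C)C)=O)c1ccncc1)F)OC>>c1c(ccnc1)[C@H](N1CC[C@H](C1)NC(OC(C)(C)C)=O)c1c2[c:4]([C@H:3](CO2)[CH2:8])c(F)c(c1)OC`. That is my whole list of drawn changes. No bond has to break outright. The drawing shows a closure of a five-membered ring by an aryl radical at an allyl group.

Now I look at the atoms. C4 is the ring carbon drawn as the radical, and it bears no hydrogen. One neighbour of C4 holds the oxygen of the allyl group. The other neighbour holds fluorine. C3 is the inner alkene carbon. It bears C8 and the methylene group tied to that oxygen. C8 is the terminal methylene, and in the product it is the radical carbon. Further round the ring I count a methoxy group and the carbon that carries the pyridine ring and the pyrrolidine nitrogen.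

I want a yardstick for the alkene bond, so I note a C8-C3 distance of 1.32 Å at the path's reactant end. Now two questions. How far apart are C3 and C4 at the saddle point? Has C8-C3 stretched there? The computed structure has C3-C4 at 2.38 Å at the saddle and C8-C3 at 1.34 Å at the saddle. Beside these I set C3-C4 at 1.52 Å in the path's last minimum and C8-C3 at 1.48 Å at the path's end.

What does the step cost? The scale is gas-phase electronic energy, from the starting minimum. Both energies and geometries stem from a neural network potential, OrbMol v2. The cost comes out as a 1.7 kcal/mol barrier. And where does the step finish? The computation shows a reaction energy that comes to -36.1 kcal/mol from the first minimum to the last. The barrier comes from a single starting conformer. The potential approximates ωB97M-V in def2-TZVPD.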